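The groups at the reacting atoms can be read off the drawing: `O=[C:7]1[CH2:4][C@@:8](c2ccco2)(C(F)(F)F)[O:9]1>>O=[C:7]=[CH2:4].FC(F)(F)[C:8](c1ccco1)=[O:9]`.

The step drawn here, read from left to right, is a [2+2] cycloreversion of a beta-lactone to a ketene and a carbonyl compound.

What sits on the reacting atoms of the reactant? The reactant `O=[C:7]1[CH2:4][C@@:8](c2ccco2)(C(F)(F)F)[O:9]1` holds a four-membered ring of three carbons and one oxygen. C8 bears a trifluoromethyl group and a furan ring, joined through the furan carbon next to the furan oxygen. C4 is a methylene group with two hydrogens, and it stands between C8 and C7. C7 carries a carbonyl oxygen outside the ring and is bonded to the ring oxygen O9, which closes back to C8.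

What stands on the product side? One molecule is the ketene `[CH2:4]=[C:7]=O`, whose methylene carbon C4 is double-bonded to C7, and C7 in turn is double-bonded to its oxygen. The other is the carbonyl compound `[O:9]=[C:8](c1ccco1)C(F)(F)F`, in which C8 holds O9 as its carbonyl oxygen, between the trifluoromethyl group and the furan ring.

Which bonds change? C4-C8 breaks and O9-C7 breaks, and no new bond joins atoms that were apart in the ring. C4-C7 rises to a double bond, and C8-O9 rises to a double bond.

By reaction energy is meant the difference between the separate, relaxed molecules of the two sides; the comparison is of electronic energies in the gas phase; one set of geometries, optimised at B3LYP-D3(BJ)/def2-SVP, serves both levels.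

The reaction energy of this step is 24.1 kcal/mol at B3LYP/def2-SVP, 29.3 kcal/mol at B3LYP-D3(BJ)/def2-SVP, a shift of +5.2 kcal/mol.

Over 167 counted steps of this class, the same change of level shifts the reaction energy by +5.4 kcal/mol in the median, by +3.8 kcal/mol to +6.6 kcal/mol in eight of ten; this step, one of those counted, lies inside that span.

As to a further step of the class, add 5.4 kcal/mol to the value at B3LYP/def2-SVP, and the result estimates its reaction energy at B3LYP-D3(BJ)/def2-SVP, give or take 1.6 kcal/mol (how far the span above reaches from its median); what the margin covers is the shift's spread among the counted steps, not the error of either level.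

Worked on this step, 24.1 kcal/mol plus 5.4 kcal/mol makes 29.5 kcal/mol, against 29.3 kcal/mol at B3LYP-D3(BJ)/def2-SVP; 0.2 kcal/mol apart, inside the margin.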